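At the reactant end of the path stands `CC(C)c1cccc([C:4]2=[CH:8][C:2](=[O:1])[C:6](=[O:10])[O:7]2)c1`. It is built on a five-membered ring. That ring runs through C2, C6, O7, C4 and C8. C2 carries O1 as a carbonyl oxygen, and its neighbour C6 carries O10 in the same way, so the two carbonyl groups are adjacent. O7 is the ring oxygen and joins C6 to C4. C4 is double-bonded to C8 and bears the benzene ring, whose isopropyl group stands meta to the point of attachment. C8 carries the one hydrogen on the five-membered ring.

The step as drawn is `CC(C)c1cccc([C:4]2=[CH:8][C:2](=[O:1])[C:6](=[O:10])[O:7]2)c1>>CC(C)c1cccc([C:4]([CH:8]=[C:2]=[O:1])=[O:7])c1.[C-:6]#[O+:10]`. The step drawn here, read from left to right, is a loss of carbon monoxide from a furan-2,3-dione to an alpha-oxoketene.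

Comparing the two sides, O7-C6 and C6-C2 break, and these two bonds are what tie C6 to the ring. C6 leaves with O10 as carbon monoxide, and C6-O10 rises to a triple bond. In the open chain on the right, O7-C4 rises to a double bond, C8-C4 drops to a single bond and C2-C8 rises to a double bond, so C8, C2 and O1 make up the ketene end, and C4 with O7 is a ketone carbonyl group that keeps the benzene ring.

Following C6 out of the ring takes energies and bond orders. Barriers are counted from the minimum at the reactant end of the path; unless something else is named they are given in electronic energy, in the gas phase, at B3LYP-D3(BJ)/def2-SVP. Throughout, by bond order is meant the Wiberg bond order in the IAO basis, by charge the IAO charge.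

C6 is the atom to watch, with its bonds O7-C6 and C6-C2. 2% into the stretch of the path in which the bonds change, the electronic energy at B3LYP-D3(BJ)/def2-SVP in the gas phase stands at 5.9 kcal/mol above the minimum at the reactant end of the path; O7-C6 is 1.48 Å long (bond order 0.87), C6-C2 is 1.62 Å long (0.83).

Where does the transition state lie? The transition state comes at 49% of the stretch of the path in which the bonds change. How far have the bond changes come there? Judged by how far the bond changes have come at the transition state, 68% on average (under 40% early, over 60% late), the transition state is late; the per cent of the stretch says where it lies on the way, which is another measure.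

How high is the transition state? The calculation finds a barrier in electronic energy above the minimum at the reactant end of the path at B3LYP-D3(BJ)/def2-SVP in the gas phase that comes to 28.7 kcal/mol. Beside it stands a barrier in electronic energy above the minimum at the reactant end of the path at ωB97M-V/def2-TZVP//B3LYP-D3(BJ)/def2-SVP in the gas phase that comes to 28.5 kcal/mol.

Do O7-C6 and C6-C2 break together, or one after the other? Along the path C6-C2 lags behind O7-C6. In numbers, O7-C6 is half changed at 27% of the stretch of the path in which the bonds change, and C6-C2 is half changed at 43% of that stretch. Along the path the bonds change in one stage.

Beyond the transition state, C6 is again the atom to look at, now with its contacts to O7 and C2. 77% into the stretch of the path in which the bonds change, the electronic energy at B3LYP-D3(BJ)/def2-SVP in the gas phase stands at 26.2 kcal/mol above the minimum at the reactant end of the path; O7-C6 is 2.31 Å long (bond order 0.12), C6-C2 is 2.44 Å long (0.12).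

The point at 77% of that stretch is not the path's end: its energy stands 6.6 kcal/mol above the minimum at the product end of the path. The step has a reaction energy in electronic energy between the minima at the two ends of the path at B3LYP-D3(BJ)/def2-SVP in the gas phase that comes to 19.6 kcal/mol.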